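Student: In `O=[C:7]1[CH:6]=[C:1](C(F)(F)F)[C@H:9]1c1ccco1>>O=[C:7]=[CH:6]/[C:1](C(F)(F)F)=[CH:9]/c1ccco1`, what happens to the four-membered ring, and how high is the barrier?

Tutor: Start with the bonds, read straight off the two drawings. C7-C9 breaks, and that is the one bond that breaks. Nothing forms between atoms that were apart in the reactant. The other three changes are changes of order along the chain that stays: C7-C6 rises to a double bond, C1-C9 rises to a double bond, and C6-C1 drops to a single bond.

Now walk around the ring as drawn. C7 is the carbonyl carbon, joined to its oxygen, to C6 and to C9. C6 bears one hydrogen and is doubly bonded to C1. C1 carries the trifluoromethyl group and is bonded to C9. C9 bears one hydrogen and the furan ring, attached through the carbon next to the furan oxygen. In the four-membered ring, the bond that breaks lies opposite the double bond.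

Next, push the electrons with curved arrows. The pair of C7-C9 moves in between C1 and C9, and the second pair of C6-C1 moves in between C7 and C6. Neither drawing carries a formal charge. Every atom of the reactant is in the product, so this is an isomerisation: one molecule in, one molecule out.

What comes out is an open chain. C7 holds two double bonds, one to oxygen and one to C6, and that unit is a ketene. The double bond C1-C9 joins the carbon with the trifluoromethyl group to the carbon with the furan ring, and the drawing fixes its geometry: C6 and the furan ring lie on opposite sides of it. C9 is a stereocentre in the reactant and an alkene carbon in the product. The furan ring and the trifluoromethyl group are drawn unchanged on both sides.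

What remains is the height of the saddle point between these two minima. No structure was relaxed in a solvent: each number there rests on single points at the gas-phase geometries and is set against the gas phase; energies are electronic, at B3LYP-D3(BJ)/def2-SVP, the barrier counted from the minimum at the reactant end of the path; 0.5 kcal/mol or less counts as about the same. The calculation gives this ring opening a barrier of 18.9 kcal/mol in the gas phase. For acetonitrile, the conductor-like model raises the barrier by 1.0 kcal/mol; SMD raises it by 1.5 kcal/mol. For toluene, the conductor-like model raises the barrier by 0.6 kcal/mol; SMD raises it by 1.1 kcal/mol. Between the two solvents in the conductor-like model the barrier differs by 0.4 kcal/mol, which counts as about the same. Charges are IAO charges. The labelled atoms are the four ring carbons of the reactant as drawn, C7, C6, C1 and C9, and the bonds that change at them are C7-C9, C7-C6, C1-C9 and C6-C1. The labelled atoms bear 0.13 e more charge, whatever its sign, at the transition state than at the reactant end of the path. Of every 100 steps computed alike whose labelled atoms bear over 0.10 e more charge, signs aside, at the transition state, acetonitrile in the conductor-like model lowers the barrier in 64, leaves it about the same in 20 and raises it in 16: this step is one of the 16 with the higher barrier; in SMD acetonitrile raises this step's barrier.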